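The case under discussion is drawn as `CC[C:4](C)=[N+:7]=[N-:5].CC(=O)O[CH:9]=[CH2:8]>>CC[C@@:4]1(C)[N:7]=[N:5][C@@H:9](OC(C)=O)[CH2:8]1`, and the drawing places an ethyl group and a methyl group on C4, an acetoxy group and one hydrogen on C9, and two hydrogens on C8. The step drawn here, read from left to right, is a 1,3-dipolar cycloaddition of a diazo compound to an alkene. Two molecules stand on the left. One is the diazo compound, in which C4 is doubly bonded to N7, N7 carries a formal positive charge, and the terminal N5 carries a formal negative charge. The other is vinyl acetate, whose acetoxy oxygen is attached to C9, and C9 is doubly bonded to C8. One molecule stands on the right: a five-membered ring of C4, N7, N5, C9 and C8, with a double bond between the two nitrogens and no formal charge on either. Two bonds are new on the product side: C4-C8 forms between the diazo carbon and the methylene end, and N5-C9 forms between the terminal nitrogen and the oxygen-bearing alkene carbon. Neither former double bond is lost outright: C4-N7 drops to a single bond, and C8-C9 drops to a single bond. The product is drawn with a defined configuration at both C4 and C9, each of which is a stereocentre. By reaction energy is meant the difference between the separate, relaxed molecules of the two sides; the two levels differ in how the energy is computed, not in the structures: the geometries are those of B3LYP-D3(BJ)/def2-SVP; all energies are electronic energies in the gas phase. This step's reaction energy is -39.0 kcal/mol at M06-2X/def2-TZVP and -43.7 kcal/mol at ωB97M-V/def2-TZVP, a shift of -4.7 kcal/mol. Among the 719 steps counted for this class, the shift has its median at -4.3 kcal/mol; -4.9 kcal/mol to -3.6 kcal/mol holds eight of ten; among those counted, this step lies inside that span. On a further step of the class, take 4.3 kcal/mol off its reaction energy at M06-2X/def2-TZVP to estimate the one at ωB97M-V/def2-TZVP, usually to within 0.7 kcal/mol (how far that span reaches from its median); such a margin covers the move from one level to the other and says nothing of the error left at the second. Applied to this step, the rule turns -39.0 kcal/mol into -43.3 kcal/mol (less 4.3 kcal/mol); the calculation at ωB97M-V/def2-TZVP has -43.7 kcal/mol; the difference, 0.4 kcal/mol, is inside the margin.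

How often such an estimate holds was counted on some computed cases of the class; for further cases it may hold less often.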